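The forecaster could see the structures and the bonds that change, and it could see no number of the calculation. The reaction as drawn is `[N:6]1(CCC2(c3ccsc3C[C@H](OC)O2)CC1)CC=C(C)C.c1(F)ccc([CH2:2][Br:4])cc1>>CO[C@H]1Cc2sccc2[C@]2(CC[N@+:6](CC=C(C)C)([CH2:2]c3ccc(F)cc3)CC2)O1.[Br-:4]`. The change drawn is a halide displacement at carbon by a tertiary amine. In the reactants N6 carries three carbons and C2 carries Br4. In the products N6 carries four carbons and a positive charge, and Br4 stands apart as bromide. So N6-C2 forms and C2-Br4 breaks.

What must be asked next? Three things: how high the barrier stands, and how long each of the two bonds is at the saddle point.

The forecaster reasoned that charge separation would be costly for two neutral partners. It expected C2-Br4 to stretch well beyond its normal length at the saddle point. It reasoned that N6 would be a strong but somewhat hindered donor. The forecaster argued that pressure against the aryl ring and the ring methylene groups should keep N6-C2 fairly long. It assumed that a benzylic carbon would have both partial bonds extended. For the barrier it judged that benzylic activation and the strongly basic amine should pull the figure down somewhat. It expected the hindrance at N6 to push the figure up slightly.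

The source of the energies and geometries is OrbMol v2, which is a neural network potential. Values are gas-phase free energy (low modes after Grimme, 1 atm and 298 K), measured from the partners' complex, unless said otherwise. How high, then, is the climb? The computation returns a barrier of 22.1 kcal/mol. The blind forecast of 17.0 kcal/mol for the barrier was 5.1 kcal/mol too low. The path was followed from one initial conformer.

GFN2-xTB supplied both the charges and the Wiberg bond orders. What shape does the reacting centre take? The optimised structure has N6-C2-Br4 at 162° in the transition structure. And how much of each bond is present in that structure? The two values to weigh are a bond order of 0.31 for N6-C2 at the saddle point and a bond order of 0.48 for C2-Br4.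

Now the lengths, each with a yardstick. For the new bond the yardstick is N6-C2 measuring 1.53 Å at the path's end. Against it stands N6-C2 measuring 2.05 Å at the transition state, and the forecast of 2.10 Å for N6-C2 was 0.05 Å too long. What of the carbon-bromine bond? Its yardstick is C2-Br4 measuring 1.97 Å at the start of the path. The computed structure gives C2-Br4 measuring 2.54 Å at the saddle point, and the guess of 2.48 Å for C2-Br4 came out 0.06 Å too short. The potential approximates ωB97M-V/def2-TZVPD.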